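The bonds to be made and broken are read from the reaction as drawn: `C/[N+:4]([O-:5])=[CH:1]/C#N.FC(F)(F)[C:7]#[N:8]>>C[N:4]1[O:5][C:7](C(F)(F)F)=[N:8][C@H:1]1C#N`. The step drawn here, read from left to right, is a 1,3-dipolar cycloaddition of a nitrone to a cyano group. Two bonds form: C1-N8 joins the nitrone carbon to the nitrile nitrogen, O5-C7 joins the nitrone oxygen to the nitrile carbon, and no bond breaks. In the nitrone, C1 carries one hydrogen and a cyano group and is joined by a double bond to N4. That nitrogen bears a methyl group and a formal positive charge, and its neighbour O5 bears a formal negative charge. In the partner, the carbon C7 carries a trifluoromethyl group and is triply bonded to N8. Of the drawn multiple bonds, C1-N4 drops to a single bond and N8-C7 drops to a double bond. The product contains a five-membered ring made up of N4, O5, C7, N8 and C1, and it is drawn with no formal charges. C1 is a stereocentre in that ring, drawn as one configuration. The level is B3LYP-D3(BJ)/def2-SVP throughout, and the kind of energy is electronic; a solvent model enters by single points alone, on the geometries optimised in the gas phase; barriers are heights above the separated molecules. In the gas phase this step's barrier is 9.4 kcal/mol; in a conductor-like polarizable continuum model of toluene it is 10.7 kcal/mol; that makes a shift of +1.3 kcal/mol. Taking the 56 counted steps of the class together, the same change of medium shifts the barrier by +2.2 kcal/mol in the median, and by +0.9 kcal/mol to +3.3 kcal/mol in eight of ten; this step, itself counted, lies within that span. When a further step of the class is taken up, the estimate of the barrier in the conductor-like model of toluene is the value in the gas phase plus 2.2 kcal/mol; that estimate has a margin of 1.3 kcal/mol, the span's greatest distance from the median; the margin is as wide as the shift scatters in the class and says nothing of a model's accuracy; at 1.3 kcal/mol the margin is over half of the median's 2.2 kcal/mol: the rule says which way the barrier shifts rather than how far. This step's barrier by the rule is 9.4 kcal/mol plus 2.2 kcal/mol, which is 11.6 kcal/mol; the calculation in the conductor-like model of toluene gives 10.7 kcal/mol, so that 0.9 kcal/mol lies between the two, inside the margin; with nothing added the gap would be 1.3 kcal/mol.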